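`CC[N+:3](=[CH2:2])[O-:4].CCOC[C:1]#[CH:7]`

Five atoms make the ring I have to watch: C2, N3 and O4 from one partner, C1 and C7 from the other. I write the step down as drawn, labels on: `CC[N+:3](=[CH2:2])[O-:4].CCOC[C:1]#[CH:7]>>CCOC[C:1]1=[CH:7][O:4][N:3](CC)[CH2:2]1`.

The step drawn here, read from left to right, is a 1,3-dipolar cycloaddition of a nitrone to an alkyne.

I take the left side. In `[CH2:2]=[N+:3]([O-:4])CC`, C2 is a methylene end, double-bonded to N3. N3 carries the ethyl group and a formal positive charge. O4 is bonded to N3 and carries the formal negative charge. That is the three-atom part of my ring: C2, N3, O4, in that sequence.

Now the other partner. In `[CH:7]#[C:1]COCC`, C1 and C7 share a triple bond. C7 is the terminal carbon, with one hydrogen. C1 bears the ethoxymethyl group. That is the two-atom part.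

Now the right side. In `CCOC[C:1]1=[CH:7][O:4][N:3](CC)[CH2:2]1`, I walk round the ring: O4, N3, C2, C1, C7, then back to O4. It has five atoms. The formal charges are gone. N3 now holds three single bonds: to O4, to C2 and to the ethyl group.

I commit to the bond changes. Two bonds form: C2-C1 and O4-C7. The pairing is fixed by the drawing: C2 goes to C1, the carbon with the ethoxymethyl group, and O4 goes to C7. C2-N3 drops to a single bond. C1-C7 drops to a double bond. The drawing tells me that much. The remainder has to come from the calculation.

I fix my terms. The level is B3LYP-D3(BJ)/def2-SVP in the gas phase, the energies are given in electronic energy and a barrier is counted from the complex of the two partners, unless something else is named. By bond order is meant the Wiberg bond order in the IAO basis.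

I start at the reactant end and look at the two pairs that have to join, C2 with C1 and O4 with C7. 2% of the way along the stretch of the path in which the bonds change, the electronic energy at B3LYP-D3(BJ)/def2-SVP in the gas phase lies 5.9 kcal/mol above the complex of the two partners; C2-C1 measures 2.71 Å (bond order 0.05), O4-C7 measures 2.49 Å (0.07).

Where does the transition state lie? The transition state is reached at 41% of the stretch of the path in which the bonds change.

How far have the two forming bonds come there? Early or late is judged here by the bond orders: on average the two forming bonds have come 31% of their way at the transition state (early under 40%, late over 60%), which makes it early; the place on the way, in per cent of the stretch, is a second measure.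

How high is that saddle point? The calculation gives a barrier of 14.0 kcal/mol at B3LYP-D3(BJ)/def2-SVP in the gas phase, in electronic energy, above the complex of the two partners. A second calculation gives a barrier of 17.2 kcal/mol at ωB97M-V/def2-TZVP//B3LYP-D3(BJ)/def2-SVP in the gas phase, in electronic energy, above the complex of the two partners.

I turn again to C2-C1 and O4-C7. 96% of the way along the stretch of the path in which the bonds change, the electronic energy at B3LYP-D3(BJ)/def2-SVP in the gas phase lies 33.0 kcal/mol below the complex of the two partners; C2-C1 measures 1.56 Å (bond order 0.95), O4-C7 measures 1.49 Å (0.97).

The point at 96% of that stretch is not the path's end: its energy stands 10.9 kcal/mol above the minimum at the product end of the path. The whole step carries a -43.9 kcal/mol reaction energy at B3LYP-D3(BJ)/def2-SVP in the gas phase, in electronic energy, between the minima at the two ends of the path.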